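`CO[C:6](=[CH2:4])[O:2][CH2:7][C:3](C(=O)N(C)C)=[CH2:8]>>CO[C:6]([CH2:4][CH2:8][C:3](C(=O)N(C)C)=[CH2:7])=[O:2]`

`CO[C:6]([O:2][CH2:7][C:3](NC(C)=O)=[CH2:8])=[CH2:4]>>CO[C:6](=[O:2])[CH2:4][CH2:8][C:3](NC(C)=O)=[CH2:7]`

Taken from left to right as drawn, the one reaction is a Claisen-type [3,3]-sigmatropic rearrangement of an allyl vinyl or allyl aryl ether, sulfide or amine and so is the other.

One group separates the two structures: the dimethylcarbamoyl member has a dimethylcarbamoyl group on C3, bonded through its carbonyl carbon, and the acetamido member has an acetamido group on C3, bonded through its nitrogen. On the left-hand side of each reaction stands an open-chain ether. C6 carries a methoxy group, is double-bonded to the methylene carbon C4 and single-bonded to O2. O2 is bonded to the methylene carbon C7, C7 is bonded to C3, and C3 is double-bonded to the methylene carbon C8. On the right-hand side of each stands a methyl ester, with C6 as its carbonyl carbon and O2 as its carbonyl oxygen. A two-carbon chain, C4 and C8, links C6 to C3, and C7 is now a methylene end on C3. In both reactions C4-C8 is the new bond and O2-C7 is lost. C6-O2 rises to a double bond and C7-C3 rises to a double bond, while C4-C6 drops to a single bond and C3-C8 drops to a single bond. The changed group stands on C3 on both sides, and C3 is itself an atom whose bonds change, next to C7 and C8.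

The four reaction energies are computed at B3LYP-D3(BJ)/def2-SVP for the gas phase; reaction energies are ranked with their signs, the more negative being the lower, and not ranked at 1.0 kcal/mol or less apart; either member's reaction energy is a difference between the reactant and the product, each at its lowest located minimum: right-hand side less left-hand side; the four numbers rest on the structures optimised at B3LYP-D3(BJ)/def2-SVP, on which the harmonic frequencies are computed at the same level; zero-point correction means adding, for each molecule, the energy that its harmonic vibrations keep at absolute zero.

In electronic energy, -38.2 kcal/mol is computed as the reaction energy of the dimethylcarbamoyl member, -39.7 kcal/mol as that of the acetamido member: the acetamido member is lower in reaction energy by 1.5 kcal/mol.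

For the reaction energy in the zero-point-corrected energy the calculation returns -37.6 kcal/mol for the dimethylcarbamoyl member and -38.8 kcal/mol for the acetamido member: a difference of 1.2 kcal/mol, and the acetamido member lies lower.

Run the acetamido member's reaction forwards and the dimethylcarbamoyl member's backwards, on paper: the energy of that exchange is the acetamido member's reaction energy less the dimethylcarbamoyl member's.

The step from electronic energy to the zero-point-corrected energy changes the reaction energy of the dimethylcarbamoyl member by +0.6 kcal/mol and that of the acetamido member by +0.9 kcal/mol; the difference between the two changes by 0.3 kcal/mol, from -1.5 kcal/mol to -1.2 kcal/mol.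

In this class, where 1,477 pairs of 1,515 reactions are counted, by size, reaction energies shift by 0.4 kcal/mol in the median and differences change by 0.2 kcal/mol; eight in ten differences change by no more than 0.4 kcal/mol; ranking is possible in electronic energy for 1,083 pairs: in the zero-point-corrected energy the ranking comes out the same in 1,047, opposite in none, too close to call in 36; this pair was itself counted.

For a pair of the class that was not counted, take the difference in the zero-point-corrected energy to be its value in electronic energy: within 0.4 kcal/mol of that value eight times out of ten; of the 1,083 ranked pairs the ranking survives in 1,047; the 0.2 kcal/mol of a difference compares with 0.4 kcal/mol for a reaction energy on its own: at least double; the accuracy of the harmonic treatment is not what these counts test.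

Carried over unchanged, this pair's difference would be off by 0.3 kcal/mol, within the 0.4 kcal/mol allowed; the ranking is the same both times: the acetamido member lies lower in electronic energy and in the zero-point-corrected energy.

How often such an estimate holds was counted on some computed cases of the class; for further cases it may hold less often.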